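Which bonds have to be made and broken in `CCC[C:7]#[N+:2][S-:5].CNC(=O)[CH:6]=[CH2:3]>>CCC[C:7]1=[N:2][S:5][C@@H:6](C(=O)NC)[CH2:3]1`, and how do I read what this step comes to from one side to the other?

Two bonds have to be made, C7-C3 and S5-C6. As drawn, from left to right, this step is a 1,3-dipolar cycloaddition of a nitrile sulfide to an alkene.

Start with the left side, where two separate molecules stand. The nitrile sulfide is a chain of three atoms, C7, N2 and S5, with a triple bond between C7 and N2. N2 carries a formal positive charge and S5 a formal negative charge. A propyl chain sits on C7, and S5 carries no further group. The alkene has its double bond between C3 and C6. C3 is a methylene end with two hydrogens, while C6 carries one hydrogen and an amide group with a methyl on its nitrogen.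

The right side holds one molecule, a neutral five-membered ring made of C7, N2, S5, C6 and C3, and neither formal charge remains. As for what is broken, no pair of atoms comes apart in the drawing. C3-C6 drops to a single bond, and C7-N2 is a double bond on this side. C6 is now a stereocentre, drawn with one configuration, and it keeps its amide group and its hydrogen. The propyl chain stays on C7, which now belongs to the ring.

The two reaction energies told here are taken between the separate, relaxed molecules of the two sides, as the product side's energy less the reactant side's; everything here is at B3LYP-D3(BJ)/def2-SVP in the gas phase, the geometries and harmonic frequencies too; in this class two molecules become one; free energies are for ideal gases at 298.15 K, each species at 1 atm. This step's reaction energy is -46.8 kcal/mol in electronic energy and -29.1 kcal/mol in free energy: a correction of +17.7 kcal/mol. +15.1 kcal/mol is the entropy term by itself: two freely moving molecules have become one, which trades translation and rotation for vibration; beside the entropy term stands +2.6 kcal/mol of zero-point energy and thermal enthalpy. Class aside, over 22,021 computed steps in which two molecules become one, none larger than 28 non-hydrogen atoms, the corrections centre on a median of +18.1 kcal/mol, with four in five between +16.1 kcal/mol and +19.7 kcal/mol; without a class to go by, the estimate is the electronic reaction energy plus 18.1 kcal/mol, give or take 2.0 kcal/mol. That margin comes from the classes counted, most of them cycloadditions, and does not hold for every class: many steps that join two molecules add only about 15 kcal/mol. The 792 steps counted for this class have their median correction at +17.5 kcal/mol, and four in five of the corrections lie between +16.2 kcal/mol and +18.8 kcal/mol; this step lies inside that range. On a further step of the class the estimate of the reaction energy in free energy is its electronic reaction energy plus 17.5 kcal/mol, give or take 1.3 kcal/mol (how far that range reaches from its median); both margins are on the correction between the two kinds of energy, neither on the level's own error. Here the rule by the count of molecules yields -28.7 kcal/mol and the calculation -29.1 kcal/mol: a gap of 0.4 kcal/mol, inside that rule's margin of 2.0 kcal/mol. By the class's median, -46.8 kcal/mol plus 17.5 kcal/mol, the estimate for this step is -29.3 kcal/mol: a gap of 0.2 kcal/mol to the computed -29.1 kcal/mol, inside the class's margin of 1.3 kcal/mol; of the two the class's rule lands nearer.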